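Two bonds change in `C1CC[N:4]([C@@]23C[C@H]4C[C@@H](O2)C[C@@H](C3)c2ccccc24)CC1.C[CH2:9][Br:7]>>c12[C@H]3C[C@@H]4O[C@]([N+:4]5([CH2:9]C)CCCCC5)(C3)C[C@H](c2cccc1)C4.[Br-:7]`: N4-C9 forms and C9-Br7 breaks. What happens here is a halide displacement at carbon by a tertiary amine. In the bromoethane, C9 carries Br7 and a methyl group. In the product, N4 bears a formal positive charge and Br7 stands alone as bromide. How high is the saddle point between these two sides? How does that height depend on the kind of energy quoted, and on the zero it is read against?

Several numbers, all correct, belong to this one saddle point, and they differ in exactly those two respects. For the first of them, the scale is gas-phase electronic energy, from the isolated molecules, unless noted. The neural network potential OrbMol v2 provided energies and geometries. On this convention this step carries a 28.4 kcal/mol barrier, in electronic energy, above the separated molecules. The path was followed from a single starting conformer.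

The next kind of energy to consider is free energy. The treatment of low modes after Grimme places the entropy of each vibration between that of a harmonic oscillator and that of a free rotor, nearer the rotor the softer the vibration, while zero-point energy and enthalpy stay harmonic. On the scale of free energy (low modes treated after Grimme, at 298 K and 1 atm), the barrier counted from the separate molecules lies 14.8 kcal/mol higher than in electronic energy. The step then carries a 43.2 kcal/mol barrier, in free energy, above the separate molecules.

What remains is the zero. With two partners, the count can begin at the separate molecules or at the pair that they form. The electronic barrier is 6.4 kcal/mol higher from the complex of both partners than from the separate molecules. Quoted this way, the step carries a 34.8 kcal/mol barrier, in electronic energy, above the partners' complex. Free energy, quoted the same way, gives a 36.8 kcal/mol barrier, in free energy, above the complex of the two partners. The potential approximates ωB97M-V/def2-TZVPD.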